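`C[C:9](C)=[N+:1](C1CC1)[B-:5](F)(F)[CH2:7][CH:2]=[CH2:3]>>C[C:9](C)([CH2:3][CH:2]=[CH2:7])[N:1](C1CC1)[B:5](F)F`

`CC[N+:1]([B-:5](F)(F)[CH2:7][CH:2]=[CH2:3])=[C:9](C)C>>CC[N:1]([B:5](F)F)[C:9](C)(C)[CH2:3][CH:2]=[CH2:7]`

One class holds both reactions shown: taken from left to right as drawn, either one is a transfer of the allyl group from boron to the imine carbon within the adduct of an allylborane with an imine, over a ring of six, giving an aminoborane.

Both reactions share one skeleton and one set of bond changes, whichever group N1 carries. On the left-hand side of each stands the adduct: N1 has a formal positive charge and a double bond to C9, which carries two methyl groups, and B5 has a formal negative charge, two fluorine atoms and the allyl group, attached through C7. On the right-hand side stands the aminoborane: the formal charges on N1 and B5 are gone, B5 has three bonds, to N1 and the two fluorine atoms, and C9 is a saturated carbon with the allyl group attached through C3. C3-C9 forms and C7-B5 is lost. N1-C9 drops to a single bond, C3-C2 drops to a single bond, and C2-C7 rises to a double bond. The one changed group is the group on N1: a ring of three carbon atoms in the cyclopropyl member, a chain of two carbon atoms in the ethyl member. On both sides it sits directly on N1, an atom whose bonds change, and N1 stands between this group, B5 and C9.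

Only the level changes; the reaction energies stay electronic and in the gas phase; two reaction energies within 1.0 kcal/mol of each other are too close to call; otherwise the more negative one is named as the lower; for both members the reaction energy is taken between the reactant and the product, each at its lowest located minimum, right-hand side less left-hand side; the four numbers rest on the structures optimised at B3LYP-D3(BJ)/def2-SVP. The cyclopropyl member has a reaction energy of -15.4 kcal/mol at B3LYP-D3(BJ)/def2-SVP, the ethyl member one of -12.7 kcal/mol; the two differ by 2.7 kcal/mol, with the cyclopropyl member the lower. The reaction energies at ωB97M-V/def2-TZVP are -16.5 kcal/mol (the cyclopropyl member) and -13.6 kcal/mol (the ethyl member); the difference comes to 2.9 kcal/mol, and the lower value belongs to the cyclopropyl member. The difference, the ethyl member's reaction energy less the cyclopropyl member's, is itself a reaction energy: that of a formal exchange, the ethyl member's reaction run forwards and the cyclopropyl member's run backwards. The step from B3LYP-D3(BJ)/def2-SVP to ωB97M-V/def2-TZVP changes the reaction energy of the cyclopropyl member by -1.1 kcal/mol and that of the ethyl member by -0.9 kcal/mol; with its sign, the difference is +2.7 kcal/mol before and +2.9 kcal/mol after the change, 0.2 kcal/mol apart. For this class the count runs over 182 pairs, which draw on 134 reactions: one reaction energy shifts by 0.6 kcal/mol and a pair's difference by 0.6 kcal/mol (median sizes); in eight pairs out of ten the difference changes by 1.0 kcal/mol at most; for the 102 pairs that can be ranked at B3LYP-D3(BJ)/def2-SVP, the ranking at ωB97M-V/def2-TZVP is the same in 89, reversed in none and too close to call in 13; this pair is one of the pairs counted for the class. For one more pair from the class, the difference at ωB97M-V/def2-TZVP can be put equal to the one at B3LYP-D3(BJ)/def2-SVP, a rule that is off by 1.0 kcal/mol or less eight times out of ten; the lower member stays the lower in 89 of 102 pairs that can be ranked; here the difference is no steadier than a single reaction energy, whose median shift is 0.6 kcal/mol against 0.6 kcal/mol; what is measured is the change of level, not the error of either level. This pair: a change of 0.2 kcal/mol in the difference, within the 1.0 kcal/mol that covers eight pairs in ten; and the cyclopropyl member keeps the lower reaction energy from B3LYP-D3(BJ)/def2-SVP to ωB97M-V/def2-TZVP.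

How often such an estimate holds was counted on some computed cases of the class; for further cases it may hold less often.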